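One group separates `Cc1ccc(/[CH:2]=[CH:8]/[CH2:1][Si:6](F)(F)F)cc1` from `F[Si:6](F)(F)[CH2:1]/[CH:8]=[CH:2]/Br`: the first carries a 4-methylphenyl group on C2, the second a bromo group on that very atom. Everything else is identical, the trifluorosilyl group on C1 and the double bond C8-C2 included.

The step, drawn for the first molecule, is `Cc1ccc(/[CH:2]=[CH:8]/[CH2:1][Si:6](F)(F)F)cc1>>Cc1ccc([C@H:2]([CH:8]=[CH2:1])[Si:6](F)(F)F)cc1`. Silicon moves along the three-carbon chain: Si6-C1 breaks and Si6-C2 forms. C1-C8 rises to a double bond, and C8-C2 drops to a single bond. The varied group sits directly on C2, an atom that gains a bond, and it stays there in the product.

A drawing settles nothing beyond this. What has to be known? How high is the barrier with each group on C2, has the bond to C2 come as far in one member as in the other, and where does each step end?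

The barrier needs a convention: the level is ωB97M-V/def2-TZVP//B3LYP-D3(BJ)/def2-SVP in the gas phase, the energies are given in electronic energy and a barrier is counted from the minimum at the reactant end of the path, unless something else is named. With that in place, the calculation has a direct answer: going from the 4-methylphenyl member to the bromo member raises the barrier in electronic energy above the minimum at the reactant end of the path at ωB97M-V/def2-TZVP//B3LYP-D3(BJ)/def2-SVP in the gas phase by 2.0 kcal/mol, from 47.5 kcal/mol to 49.5 kcal/mol.

That number alone describes no structure. The saddle points come next, and talk of progress needs a definition: by bond order is meant the Wiberg bond order in the IAO basis, at B3LYP-D3(BJ)/def2-SVP.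

The group stands on C2. The bond to ask about now is Si6-C2: has it come as far as the departing Si6-C1? At the transition state of the 4-methylphenyl member, Si6-C2 is less advanced than Si6-C1, and at the transition state of the bromo member, Si6-C2 is less advanced than Si6-C1.

A sceptic still wants the two members compared bond by bond. The two members are about the same in the mean share of their change in bond order that the two forming and breaking bonds have made, the share of its change in bond order that Si6-C2 has made and the share of its change in bond order that Si6-C1 has made, all at the transition state.

How evenly do the bonds change in each member? The calculation finds a synchronicity of 0.76 at the transition state of the 4-methylphenyl member and a synchronicity of 0.81 at the transition state of the bromo member. And where on the path does the saddle point stand? The transition state is central in both members.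

Then the far end of the path. Both products hold silicon on C2, beside the new double bond C1-C8. What does each step come to, from minimum to minimum? The reaction energy in electronic energy between the minima at the two ends of the path at ωB97M-V/def2-TZVP//B3LYP-D3(BJ)/def2-SVP in the gas phase for the bromo member, 2.9 kcal/mol, is lower than that for the 4-methylphenyl member, 5.3 kcal/mol.

One doubt concerns the method. Does the difference in barriers hang on the level used for the energies? The level used for the geometries comes to a 47.2 kcal/mol barrier in electronic energy above the minimum at the reactant end of the path at B3LYP-D3(BJ)/def2-SVP in the gas phase for the 4-methylphenyl member and a 50.0 kcal/mol barrier in electronic energy above the minimum at the reactant end of the path at B3LYP-D3(BJ)/def2-SVP in the gas phase for the bromo member.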